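In `CC[CH:1]=[C:4]=O` an ethyl group and a hydrogen sit on C1, and C4, doubly bonded to C1, bears the carbonyl oxygen. In `CC[CH:8]=[C:7]=O` the same arrangement recurs: an ethyl group and a hydrogen sit on C8, and the carbonyl oxygen sits on C7, which is doubly bonded to C8. The two molecules on the left are one and the same ketene, labelled apart. The right side is the single molecule `CC[C@H:1]1[C:4](=O)[C@H:8](CC)[C:7]1=O`. As drawn, from left to right, this step is a [2+2] cycloaddition of two ketenes to a cyclobutane-1,3-dione. Two bonds form, C1-C7 and C4-C8, each joining the ethyl-bearing carbon of one ketene to the carbonyl carbon of the other. C1-C4 drops to a single bond, and C8-C7 drops to a single bond. The four-membered ring runs C1, C4, C8, C7, with the carbonyl carbons C4 and C7 opposite each other. On the left C1 and C8 each have three neighbours; on the right each has four, all joined by single bonds, and each is drawn with a defined configuration. C4 and C7 each have two neighbours on the left and three on the right: two ring carbons and the oxygen. The geometries come from B3LYP-D3(BJ)/def2-SVP and stay the same at both levels; electronic energies in the gas phase are used throughout; by reaction energy is meant the difference between the separate, relaxed molecules of the two sides. At B3LYP-D3(BJ)/def2-SVP this step's reaction energy is -30.5 kcal/mol; at B3LYP-D3(BJ)/def2-TZVP it is -23.0 kcal/mol; the shift is +7.5 kcal/mol. In this class, with 52 steps counted, the same change of level shifts the reaction energy by +6.9 kcal/mol in the median, by +6.0 kcal/mol to +8.0 kcal/mol in eight of ten; this step is among those counted and lies inside that span. Given a further step of the class, the reaction energy at B3LYP-D3(BJ)/def2-TZVP is estimated as the one at B3LYP-D3(BJ)/def2-SVP plus 6.9 kcal/mol, usually to within 1.1 kcal/mol, that span's farthest reach from its median; the margin is on the shift between the two levels alone, not on how accurate either level is. On this step: -30.5 kcal/mol plus 6.9 kcal/mol gives -23.6 kcal/mol; the calculation at B3LYP-D3(BJ)/def2-TZVP has -23.0 kcal/mol; the difference, 0.6 kcal/mol, is inside the margin.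

How often such an estimate holds was counted on some computed cases of the class; for further cases it may hold less often.

On the same geometries the more reliable ωB97M-V/def2-TZVP gives this step a reaction energy of -29.6 kcal/mol.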